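`CC[N:9]=[N+:3]=[N-:1].FC(F)(F)OC[C:6]#[CH:4]>>CC[n:9]1[n:3][n:1][c:6](COC(F)(F)F)[cH:4]1`

`CC[N:9]=[N+:3]=[N-:1].CCOC(=O)C[C:6]#[CH:4]>>CCOC(=O)C[c:6]1[n:1][n:3][n:9](CC)[cH:4]1`

The two reactions drawn here belong to one class: read from left to right, each is a 1,3-dipolar cycloaddition of an azide to an alkyne.

Same in both: the azide partner is ethyl azide, a chain N9, N3, N1 with the ethyl on N9 and N1 at the free end. The other partner in both is a terminal alkyne, with C4 as the end carbon, holding its hydrogen, and C6 as the inner carbon, bonded to a methylene. Same bond work as well: two bonds form, N9-C4 and N1-C6, and none breaks. N9-N3 and N3-N1 are drawn as the double bonds of the azide and end up as ring bonds; C4-C6 starts as the triple bond and ends up as a ring bond too. Only one group differs, and it hangs on the methylene. In the trifluoromethoxy member, that carbon carries the trifluoromethoxy group through its oxygen; in the ethoxycarbonyl member, it carries the ester group through the carbonyl carbon. Either way the changed group sits one carbon away from C6, on no atom of a new bond but on a neighbour of one. Each product is a triazole, a ring of the five atoms N9, N3, N1, C6 and C4, with the ethyl on N9, the hydrogen on C4 and the methylene arm on C6.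

Each structure is optimised at B3LYP-D3(BJ)/def2-SVP, and the harmonic frequencies are computed on it at the same level; two barriers that lie 1.0 kcal/mol or less apart count as too close to call; a barrier means, for both members, the height above the separated molecules; the level and the medium stay the same throughout: B3LYP-D3(BJ)/def2-SVP, in the gas phase; a zero-point-corrected energy holds the electronic energy and the zero-point energy of the harmonic vibrations.

In electronic energy, the trifluoromethoxy member has a barrier of 11.1 kcal/mol and the ethoxycarbonyl member one of 13.9 kcal/mol: the trifluoromethoxy member has the lower one, by 2.8 kcal/mol.

The trifluoromethoxy member comes to a barrier of 11.7 kcal/mol in the zero-point-corrected energy, the ethoxycarbonyl member to one of 14.7 kcal/mol; the gap is 3.0 kcal/mol, and the lower barrier is the trifluoromethoxy member's.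

The change from electronic energy to the zero-point-corrected energy moves the trifluoromethoxy member's barrier by +0.6 kcal/mol and the ethoxycarbonyl member's by +0.8 kcal/mol; with its sign, as the ethoxycarbonyl member's barrier less the trifluoromethoxy member's, the gap reads +2.8 kcal/mol and then +3.0 kcal/mol: a move of 0.2 kcal/mol.

Over 420 counted pairs, made of 327 reactions of this class, by size, the median move is 0.7 kcal/mol for a barrier and 0.1 kcal/mol for a gap, and eight gaps of ten move by 0.2 kcal/mol or less; counted over the 226 pairs whose gap is called in electronic energy: the same order in the zero-point-corrected energy in 208, the other order in none, too close to call in 18; this pair is among those counted.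

Turning to a further pair of the class, the estimate of the gap in the zero-point-corrected energy is the gap in electronic energy, to within 0.2 kcal/mol in eight cases of ten; against a gap's 0.1 kcal/mol, a barrier's own median move is 0.7 kcal/mol: twice as much or more; these numbers leave aside how near the harmonic treatment comes to the truth.

This pair's gap moves by 0.2 kcal/mol, within the 0.2 kcal/mol that eight of ten keep; the order of the two holds, with the trifluoromethoxy member the lower in electronic energy as in the zero-point-corrected energy.

How often such an estimate holds was counted on some computed cases of the class; for further cases it may hold less often.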